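How do these two molecules join, and how high is the barrier on the way: `C[C:7]1=[N+:9]([O-:6])CCC1.C[C:2]#[C:4]c1ccco1>>C[C@@:7]12CCC[N:9]1[O:6][C:2](C)=[C:4]2c1ccco1`?

Start with what the drawing shows. C7 carries a methyl group and is doubly bonded to N9, and N9 carries O6 with its negative charge. Across from them, a triple bond joins C2 and C4; C2 carries a methyl group and C4 a furyl ring. Partner A is `C[C:7]1=[N+:9]([O-:6])CCC1`, which bears O6, C7 and N9, and partner B is `C[C:2]#[C:4]c1ccco1`, which bears C2 and C4. The step drawn here, read from left to right, is a 1,3-dipolar cycloaddition of a nitrone to an alkyne.

Two bonds have to form, C7-C4 and O6-C2. C7-N9 drops to a single bond, and C2 and C4 stay joined by a double bond in the product. The product has two five-membered rings that share one bond.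

What might one predict from the drawing alone? One would expect C7-C4 to lag, since it would press two substituted carbons against each other. The forecaster reasoned that the small oxygen end and the methyl-bearing C2 should let O6-C2 develop easily. It reasoned that character building up at C4 would spread into the furyl ring. The forecaster concluded that O6-C2 would be further along than C7-C4 at the transition state, and it guessed a length for each bond. The forecaster argued that the alkyne would lose pi bonding and would have to bend out of line. It reasoned that the new quaternary centre at C7 would add cost and that the furyl group would ease the frontier gap somewhat. From that balance it guessed a value for the barrier.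

Now go to the saddle point itself. The optimised structure has 2.30 Å for C7-C4 and 2.00 Å for O6-C2 at the transition state. The forecast of 2.30 Å for C7-C4 was exactly right, which counts as a hit. The forecast of 2.15 Å for O6-C2 was 0.15 Å too long, which counts as a hit.

How far has each new bond come? The charges are IAO charges and the bond orders are of Wiberg's kind, in the IAO basis, at B3LYP-D3(BJ)/def2-SVP. C7-C4 has made 30% of its change in bond order at the transition state, and O6-C2 has made 33% of its change in bond order. Setting the two new bonds side by side, the blind forecast that O6-C2 would be further along than C7-C4 at the transition state does not hold: at the transition state, O6-C2 and C7-C4 are about equally far along. The transition state is early, and the path runs in one stage.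

Which partner gives electrons on the way up? Partner A has given up 0.11 e of charge at the transition state, and partner B has taken up 0.11 e of charge at the transition state.

Next comes the height of the climb. The setting, unless another is named: electronic energy, ωB97M-V/def2-TZVP//B3LYP-D3(BJ)/def2-SVP, the gas phase, with a barrier measured from the separated molecules. In the calculation, the step has a barrier of 11.6 kcal/mol at ωB97M-V/def2-TZVP//B3LYP-D3(BJ)/def2-SVP in the gas phase, in electronic energy, above the separated molecules. The blind forecast of 16.0 kcal/mol for the barrier in electronic energy above the separated molecules at ωB97M-V/def2-TZVP//B3LYP-D3(BJ)/def2-SVP in the gas phase was 4.4 kcal/mol too high.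

What does it cost to bend each partner into shape? The 13.9 kcal/mol of electronic energy to distort partner A, the 15.8 kcal/mol of electronic energy to distort partner B and the electronic interaction energy of -22.8 kcal/mol between them add up to the barrier of 6.9 kcal/mol in electronic energy above the separated molecules at B3LYP-D3(BJ)/def2-SVP in the gas phase.

And where does the step end? The path closes with a -50.4 kcal/mol reaction energy at ωB97M-V/def2-TZVP//B3LYP-D3(BJ)/def2-SVP in the gas phase, in electronic energy, between the separate, relaxed molecules of the two sides.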